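How far along its path does the saddle point of this loss of carbon dioxide lie, and does this step go with the others of its class?

Let us begin at the reactant end of the path, before any bond has started to change, with `CC(C)C[C:4]1=[CH:7][CH2:1][C:6](=O)[O:8][CH2:3]1`. The whole step as drawn is `CC(C)C[C:4]1=[CH:7][CH2:1][C:6](=O)[O:8][CH2:3]1>>CC(C)C[C:4]([CH:7]=[CH2:1])=[CH2:3].O=[C:6]=[O:8]`. The step drawn here, read from left to right, is a retro-hetero-Diels-Alder loss of carbon dioxide from a 3,6-dihydro-2-pyranone to a diene.

Walk round the ring of the reactant atom by atom: C4, C7, C1, C6, O8, C3, and back to C4. Six atoms stand in that ring, five of them carbon and one oxygen. C4 and C7 share the ring's carbon-carbon double bond. C4 carries an isobutyl group, a methylene joined to a carbon with two methyl groups. C7 carries one hydrogen. C1 is a methylene group between C7 and C6, and C3 is a methylene group between C4 and O8. C6 is the carbonyl carbon of the ester group, and O8 is the ester oxygen in the ring. The second oxygen on C6 has no label, and it stays double-bonded to C6 in the product.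

Now read across the arrow. C1-C6 breaks. C3-O8 breaks. Those are the two bonds lost, and as drawn no new bond appears between atoms that were apart. The other changes are changes of order among bonds that remain. C1-C7 rises to a double bond. C4-C3 rises to a double bond. C7-C4 drops to a single bond. O8-C6 rises to a double bond.

What leaves the ring is C6 with its two oxygens, as carbon dioxide, `O=C=O`. What remains is the chain of four carbons C1, C7, C4, C3, which is the diene `[CH2:1]=[CH:7][C:4](=[CH2:3])CC(C)C`. The isobutyl group stays on C4, an inner carbon of that chain. C1 and C3, the two ends of the chain, each carry two hydrogens. At the breaking bonds, C1 stands next to the carbonyl carbon, and C3 stands next to the ester oxygen.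

At B3LYP-D3(BJ)/def2-SVP in the gas phase: electronic energies, counted from the minimum at the reactant end of the path; a bond's progress is the share made of its change in Wiberg bond order between the path's two ends. 40.9 kcal/mol up to the saddle point, 0.0 kcal/mol from end to end of the path. The saddle point in numbers: C1-C6 1.78 Å (bond order 0.61) and C3-O8 2.18 Å (bond order 0.29). At the saddle point the two breaking bonds have come 53% of their way on the mean; its class, 409 steps computed alike, has a median of 53%, with eight of ten from 50% to 56%: this step lies inside that span. Cut in two at their median reaction energy, -0.4 kcal/mol, these steps stand so: the half with the lower reaction energies has its saddle points at a median of 53%, the other half at 54%: within a point of each other: in this class the two halves do not part; this step is of the half with the higher reaction energies. Three classes computed alike, in the order of their median reaction energies, each with that median and with the median of how far the bonds have come at its saddle points: a 1,3-dipolar cycloaddition of a sulfine (a thiocarbonyl oxide) to an alkyne, 405 steps: -57.5 kcal/mol, 30%; a [2+2] cycloaddition of two ketenes to a cyclobutane-1,3-dione, 68 steps: -27.8 kcal/mol, 39%; this step's class, 409 steps: -0.4 kcal/mol, 53%. Of every 100 steps of this step's class 0 have the bond in C1-C6's place further along at the saddle point, 100 the one in C3-O8's place, and in 0 the two are level or no call can be made; in this step C3-O8 is the further along. In this step's class the bonds have come within 3 points of the class's median in eight of ten or more of the steps: so much to allow for on a next step of the class. At the more reliable ωB97M-V/def2-TZVP the median reaction energy for the 1,3-dipolar cycloaddition of a sulfine to an alkyne would be about -50 kcal/mol in place of -57.5 kcal/mol.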